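Which bonds have to be made and broken to get from the left side to the right side of `COc1cccc(/[C:5](=[N:4]\C)[N:7]=[N+:6]=[N-:1])c1>>COc1cccc(-[c:5]2[n:4](C)[n:1][n:6][n:7]2)c1`?

As drawn, from left to right, this step is an azide-tetrazole ring closure.

One bond has to be made, N4-N1, and the drawing has no bond that breaks outright. With the new ring in its Kekulé form, three neighbouring bonds change their drawn order: N4-C5 drops to a single bond, C5-N7 rises to a double bond, and N6-N7 drops to a single bond. Let us take the two molecules in turn. The left side is one open-chain molecule, an imidoyl azide. N4 is its imine nitrogen, joined to C5 by the double bond, and the azide group is attached to C5 through N7. That azide group runs N7, N6, N1, with a formal positive charge on N6 and a formal negative charge on the terminal atom N1. The right side is also one molecule, a tetrazole, and its five-membered ring holds one carbon and four nitrogens. The new bond N4-N1 closes that ring by joining the terminal azide nitrogen to the imine nitrogen. The right side is drawn with no formal charges, and the charges on N6 and N1 are gone. N4 carries a methyl group on both sides, and C5 carries a meta-methoxyphenyl ring on both sides.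

In this class one molecule becomes another; the two reaction energies told here are taken between the reactant and the product, each at its lowest located minimum, as the product side's energy less the reactant side's; everything here is at B3LYP-D3(BJ)/def2-SVP in the gas phase, the geometries and harmonic frequencies too. A correction of +1.8 kcal/mol leads from this step's reaction energy of -18.7 kcal/mol in electronic energy to -16.9 kcal/mol with zero-point energy. The correction is a change in zero-point energy, the energy that every vibration keeps even at absolute zero: as many molecules leave as entered, and what changes is how stiff the vibrations are. Over 14,077 computed steps of every class in which one molecule becomes another (up to 26 non-hydrogen atoms), the corrections have their median at 0.0 kcal/mol; -0.9 kcal/mol to +1.8 kcal/mol holds four in five; for any such step of a class not counted here the electronic reaction energy stands as the estimate; margin 1.8 kcal/mol. Within the class, over 401 counted steps, the correction has its median at +1.0 kcal/mol; +0.9 kcal/mol to +1.7 kcal/mol holds four of five; this step lies over that range. On a further step of the class the estimate of the reaction energy with zero-point energy is its electronic reaction energy plus 1.0 kcal/mol, give or take 0.7 kcal/mol (how far that range reaches from its median); a margin here is on the correction alone, not on the reaction energy's own accuracy. Worked on this step, the rule by the count of molecules keeps -18.7 kcal/mol; computed: -16.9 kcal/mol; 1.8 kcal/mol apart, inside the count's margin of 1.8 kcal/mol. By the class's median, -18.7 kcal/mol plus 1.0 kcal/mol, the estimate for this step is -17.7 kcal/mol: a gap of 0.8 kcal/mol to the computed -16.9 kcal/mol, outside the class's margin of 0.7 kcal/mol; on this step the class's rule is the closer of the two.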